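Seeing a four-membered lactam ring drawn on the left and two cumulenes on the right, the forecaster thought at once of a ring that splits across its middle. The starting material is `C=[C:3]1[C:9](=O)[NH:5][C:6]1=C`, a ring of four atoms made of C3, C9, N5 and C6, with a methylene group hanging off C3, another off C6, and the carbonyl oxygen on C9. The products are `C=[C:3]=[C:9]=O` and `C=[C:6]=[NH:5]`. To get there, C6-C3 breaks and N5-C9 breaks, and each fragment keeps one of the methylene groups.

The forecaster reasoned that a four-centre splitting of this kind would not go evenly, and it expected one ring bond to be much more broken than the other at the top of the path. It argued, mistakenly, that stretching C6-C3 would put the developing radical or polar character at allylic positions on both carbons, since each carries a methylene group; both positions are in fact vinylic. The amide bond N5-C9 was thought to be the tougher of the two, because the forecaster pictured the nitrogen lone pair as shared with the carbonyl. It also reasoned from the reverse direction: the two cumulenes would join at nitrogen and the carbonyl carbon to begin with, and would close the carbon-carbon bond afterwards. On both arguments the forecaster expected C6-C3 to be essentially gone at the transition state, and it expected N5-C9 to be stretched only somewhat.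

For the height of the climb, the forecaster reasoned that two single bonds and the amide stabilisation would have to be paid for, and that reactive cumulenes as products would make the step costly. It expected some of that cost to be returned by opening the small ring and by the conjugation that it supposed the methylene groups would bring. With one bond gone and the other largely kept, the forecaster judged that the transition state would sit in the middle between the two ends.

Now the geometry. The ring begins with C6-C3 measuring 1.50 Å at the reactant end of the path and N5-C9 measuring 1.40 Å. At the saddle point the calculation gives 2.55 Å for C6-C3 and 1.59 Å for N5-C9 at the transition state. A word on terms: by bond order is meant the Wiberg bond order in the IAO basis, by charge the IAO charge, at B3LYP-D3(BJ)/def2-SVP. The calculation gives a bond order of 0.20 for C6-C3 at the transition state and a bond order of 0.71 for N5-C9. The two bonds that stay in the fragments show a bond order of 1.37 for C9-C3 and a bond order of 1.70 for N5-C6. As for how the two breaking bonds share the work, C6-C3 stands at 80% of its change in bond order, while N5-C9 stands at 35% of its change in bond order. The calculation also finds that along the path the bonds change in one stage.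

Then the energies, with the convention stated once: unless something else is named, an energy here is an electronic energy at ωB97M-V/def2-TZVP on geometries from B3LYP-D3(BJ)/def2-SVP in the gas phase, and a barrier is counted from the minimum at the reactant end of the path. The calculation gives a barrier of 80.5 kcal/mol in electronic energy above the minimum at the reactant end of the path at ωB97M-V/def2-TZVP//B3LYP-D3(BJ)/def2-SVP in the gas phase. The two cumulenes lie at a reaction energy of 56.2 kcal/mol in electronic energy between the minima at the two ends of the path at ωB97M-V/def2-TZVP//B3LYP-D3(BJ)/def2-SVP in the gas phase.

That leaves the verdicts, item by item. On the carbon-carbon distance, the blind forecast of 2.20 Å for C6-C3 at the transition state came out 0.35 Å too short. On the amide bond, the forecast of 1.70 Å for N5-C9 came out 0.11 Å too long, which counts as a hit. On where the saddle point sits, the blind forecast that the transition state would be central holds: this is a central transition state. On the energy, the blind forecast of 42.0 kcal/mol for the barrier in electronic energy above the minimum at the reactant end of the path at ωB97M-V/def2-TZVP//B3LYP-D3(BJ)/def2-SVP in the gas phase came out 38.5 kcal/mol too low.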